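Student: Starting from `[N-:7]=[N+:9]=[O:8].c1cc([C:1]#[CH:6])ccn1>>c1cc(-[c:1]2[o:8][n:9][n:7][cH:6]2)ccn1`, which bonds have to be made and which broken, and how far apart do the two sides of this step lie?

Tutor: Two bonds have to be made, O8-C1 and N7-C6. As drawn, from left to right, this step is a 1,3-dipolar cycloaddition of nitrous oxide to an alkyne. On the left stand two molecules. One is nitrous oxide, `[N-:7]=[N+:9]=[O:8]`, a chain of three atoms with N9 in the middle carrying a formal positive charge, N7 at one end carrying a formal negative charge, and O8 at the other end, uncharged. The other is `[CH:6]#[C:1]c1ccncc1`, a pyridine ring with an ethynyl group on the ring carbon opposite the ring nitrogen. Its triple bond is C1-C6: C1 is the carbon attached to the pyridine ring, and C6 is the terminal carbon, which carries a hydrogen. On the right stands one molecule, `c1cc(-[c:1]2[cH:6][n:7][n:9][o:8]2)ccn1`, in which a five-membered oxadiazole ring made of O8, N9, N7, C6 and C1 carries the pyridine ring on C1. On the breaking side, nothing is severed outright, and what changes is bond multiplicity. O8-N9, a double bond on the left, drops to a single bond in the ring when its bonds are drawn localised, and C1-C6, triple on the left, is a ring bond on the right. The product is drawn with N7 and N9 uncharged.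

The geometries, the harmonic frequencies and the energies all come from one level, B3LYP-D3(BJ)/def2-SVP in the gas phase; a reaction energy here is the product side's energy less the reactant side's, taken between the separate, relaxed molecules of the two sides; throughout this class two molecules become one; free energies are for ideal gases at 298.15 K, each species at 1 atm. A correction of +14.3 kcal/mol leads from this step's reaction energy of -45.2 kcal/mol in electronic energy to -30.9 kcal/mol in free energy. Two molecules end as one, so free motion has turned into vibration: the entropy term alone comes to +11.9 kcal/mol; the rest of the correction, +2.4 kcal/mol, is zero-point energy and thermal enthalpy. Taking every class together, over 22,021 computed steps in which two molecules become one, none larger than 28 non-hydrogen atoms, the middle one of the corrections is +18.1 kcal/mol; four in five stay between +16.1 kcal/mol and +19.7 kcal/mol; without a class to go by, the estimate is the electronic reaction energy plus 18.1 kcal/mol, give or take 2.0 kcal/mol. The margin is too narrow for some kinds of joining, though, whose correction is only about 15 kcal/mol. Narrowed to this class (56 counted steps) the median correction is +15.6 kcal/mol and four in five fall between +14.5 kcal/mol and +16.6 kcal/mol; the step told here stands under that range. To estimate the reaction energy in free energy of a further step of this class, add 15.6 kcal/mol to its electronic reaction energy and allow 1.1 kcal/mol (how far that range reaches from its median); what the margin covers is the correction's spread, not the error of a reaction energy. Worked on this step, the rule by the count of molecules gives -27.1 kcal/mol; computed: -30.9 kcal/mol; 3.8 kcal/mol apart, outside the count's margin of 2.0 kcal/mol. By the class's median, -45.2 kcal/mol plus 15.6 kcal/mol, the estimate for this step is -29.6 kcal/mol: a gap of 1.3 kcal/mol to the computed -30.9 kcal/mol, outside the class's margin of 1.1 kcal/mol; of the two the class's rule lands nearer.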